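The groups around the reacting atoms can be read directly from the equation as drawn: `C1CC[S:5]C1.Clc1ccc([C:2](=[O:1])[O:9][OH:3])cc1>>C1CC[S:5](=[O:3])C1.Clc1ccc([C:2]([OH:1])=[O:9])cc1`. In the sulfide, S5 is a member of a saturated five-membered ring and is bonded to two methylene carbons. In the peroxy acid, C2 carries the chlorophenyl ring, the carbonyl oxygen O1 and the single-bonded oxygen O9. O9 is joined in turn to O3, and O3 bears H3, the one hydrogen of the peroxy group. The chlorine stands para to C2 on that ring and is untouched by the bonds that change.

The right side of the equation shows where each labelled atom ends up. In the sulfoxide, S5 bears O3, and the five-membered ring is otherwise as it was. In the carboxylic acid, the former H3 stands on O1, and O9 is doubly bonded to C2. The oxygen that reaches sulfur is therefore O3, the outer oxygen of the peroxy link, while O9 stays on C2.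

The bond changes can now be listed. S5-O3 forms and O3-O9 breaks. O3-H3 breaks and H3-O1 forms. O9-C2 rises to a double bond and C2-O1 drops to a single bond, so the two oxygens on C2 exchange roles: the carbonyl oxygen of the peroxy acid is the hydroxyl oxygen of the carboxylic acid, and the single-bonded oxygen becomes the carbonyl oxygen. The equation thus counts two bonds that form, two that break and two that change order, all in the same step. How high is the saddle point that connects these two sides?

Each number in a solvent rests on single points at the gas-phase geometries, in electronic energy at B3LYP-D3(BJ)/def2-SVP, and is set against the gas phase; the barrier is counted from the complex of the two partners; up to 0.5 kcal/mol counts as about the same. For the transfer of O3 to S5, the calculation gives a barrier of 12.4 kcal/mol in the gas phase. With the conductor-like model, acetonitrile lowers the barrier by 3.4 kcal/mol; toluene lowers it by 1.8 kcal/mol. With SMD, acetonitrile lowers the barrier by 2.5 kcal/mol; toluene lowers it by 1.3 kcal/mol. Between the conductor-like model and SMD the barrier differs most for acetonitrile: by 0.9 kcal/mol, SMD's being the higher. The charges are IAO charges. The named atoms are S5 of the ring, O3 and O9 of the peroxy link, H3 on O3, and C2 and O1 of the carbonyl group; at them S5-O3 and H3-O1 form, O3-H3 and O3-O9 break, O9-C2 rises to a double bond and C2-O1 drops to a single bond. Signs aside, the named atoms bear 0.61 e more charge at the transition state than at the reactant end of the path. Take 100 steps computed alike whose named atoms bear over 0.10 e more charge, signs aside, at the transition state: acetonitrile in the conductor-like model lowers the barrier in 62 of them, leaves it about the same in 21 and raises it in 17; this step is among the 62 with the lower barrier; in SMD acetonitrile lowers this step's barrier.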